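`C[CH:2]=[O:1].CC[CH2:5][NH2:4]`

Look at the reacting atoms as drawn, and you find a methyl group on the carbonyl carbon C2 of acetaldehyde, `CC=O`, and an ethyl group on C5 of propylamine, `CC[CH2:5][NH2:4]`, right next to the amino nitrogen N4. The whole reaction, with its atoms labelled, is `C[CH:2]=[O:1].CC[CH2:5][NH2:4]>>[H]/[N:4]=[CH:5]/CC.C[CH2:2][OH:1]`. This step is classed by the bonds that change in it: a carbon-hydrogen bond forms, a hydrogen-oxygen bond forms, a carbon-hydrogen bond breaks, a hydrogen-nitrogen bond breaks, a carbon-nitrogen single bond becomes a double bond and a carbon-oxygen double bond becomes a single bond; the other members are steps that start from two molecules, taken from a public data set and computed anew, that share this pattern. In the steps of one class the same bonds change and the same ones share an atom; the members have at most 9 non-hydrogen atoms. Which atoms do you watch? Start with the aldehyde: C2 bears one hydrogen besides its methyl group, and O1 bears none, only its double bond to C2. On the amine side, C5 carries two hydrogens, one of them H5, and N4 carries two, one of them H4. Where do those two hydrogens end up? H5 crosses to the carbonyl carbon: C5-H5 breaks and C2-H5 forms. H4 crosses to the carbonyl oxygen: N4-H4 breaks and O1-H4 forms. Between the heavy atoms, C5-N4 rises to a double bond and C2-O1 drops to a single bond. At the saddle point the reacting atoms form a ring of six atoms: C2, O1, H4, N4, C5 and H5. What comes out? Ethanol, `C[CH2:2][OH:1]`, with a new hydroxyl group on C2, and the imine `[H]/[N:4]=[CH:5]/CC`, whose N4 bears a single hydrogen. Both barriers are electronic energies in the gas phase, counted from the separated molecules, on geometries from B3LYP-D3(BJ)/def2-SVP. The barrier of this step: 32.5 kcal/mol at M06-2X/def2-TZVP; 33.8 kcal/mol at ωB97M-V/def2-TZVP; the move, +1.3 kcal/mol. Over 47 steps of the class, computed alike, that change has a median of +1.3 kcal/mol; its middle eight tenths run from +0.7 kcal/mol to +2.2 kcal/mol: this step lies inside that span. Take the barrier at M06-2X/def2-TZVP of a next step computed alike and add the median of its class; the barrier at ωB97M-V/def2-TZVP should lie within 0.9 kcal/mol of that: the sum lay that near in eight of ten or more of the steps counted. This step's own barriers, 32.5 kcal/mol at M06-2X/def2-TZVP and 33.8 kcal/mol at ωB97M-V/def2-TZVP, differ by 1.3 kcal/mol; the class's median added gives a sum of 33.8 kcal/mol, 0.0 kcal/mol away: within the allowance. This step is one of the 47 steps counted.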